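Start with `[H]/N=[CH:4]\[CH:7]=[C:5](\CN)[O:1]C` as drawn. C4 is an imine carbon: it carries a double bond to a nitrogen with one hydrogen, one hydrogen of its own, and a single bond to C7. C7 bears one hydrogen and is double-bonded to C5. C5 holds two further groups, an aminomethyl group and the methoxy oxygen O1.

The products are `[H]/N=[CH:4]\[O:1]C` and `NC[C:5]#[CH:7]`. Reading across, the methoxy oxygen has changed its partner. C5-O1 breaks and C4-O1 forms, so the oxygen ends up on the imine carbon. C7-C4 breaks, which cuts the chain in two. What is left of the alkene keeps its aminomethyl group, and C5-C7 is drawn as a triple bond in the alkyne fragment.

All four reacting atoms, O1, C4, C7 and C5, take part in the same step, and at the saddle point they form a ring of four atoms. The saddle point and the minima on both sides were optimised at B3LYP-D3(BJ)/def2-SVP; the other levels are single points on those structures.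

Two things are open for a chemist who reads such a barrier in a paper. How high is the climb for this four-atom exchange? And how does the number differ among the three levels?

A word on conventions comes before any number: energies are given in electronic energy at B3LYP-D3(BJ)/def2-SVP in the gas phase, unless something else is named, and a barrier is counted from the minimum at the reactant end of the path.

For the climb itself, with the saddle point and the minima on both sides kept as optimised at B3LYP-D3(BJ)/def2-SVP, the barrier in electronic energy above the minimum at the reactant end of the path in the gas phase comes to 93.3 kcal/mol at B3LYP-D3(BJ)/def2-SVP, 95.2 kcal/mol at M06-2X/def2-TZVP and 93.6 kcal/mol at ωB97M-V/def2-TZVP.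

The energy of the fragments relative to the starting imine comes next. At the geometry's own level the step has a reaction energy of 33.5 kcal/mol in electronic energy between the minima at the two ends of the path at B3LYP-D3(BJ)/def2-SVP in the gas phase. The first single point yields a reaction energy of 26.9 kcal/mol in electronic energy between the minima at the two ends of the path at M06-2X/def2-TZVP//B3LYP-D3(BJ)/def2-SVP in the gas phase. The second single point yields a reaction energy of 28.1 kcal/mol in electronic energy between the minima at the two ends of the path at ωB97M-V/def2-TZVP//B3LYP-D3(BJ)/def2-SVP in the gas phase.

Now the shifts of the barrier against the geometry's own level, in the same order. Going from B3LYP-D3(BJ)/def2-SVP to M06-2X/def2-TZVP//B3LYP-D3(BJ)/def2-SVP, in electronic energy in the gas phase, raises the barrier, counted from the minimum at the reactant end of the path, by 1.9 kcal/mol. Going from B3LYP-D3(BJ)/def2-SVP to ωB97M-V/def2-TZVP//B3LYP-D3(BJ)/def2-SVP, in electronic energy in the gas phase, moves the barrier, counted from the minimum at the reactant end of the path, by 0.3 kcal/mol, which counts as about the same.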